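On first seeing `c1ccc(C/[CH:5]=[CH:8]\[CH2:4][O:7][CH:1]=[CH2:3])cc1` and `c1ccc(C[C@H:5]([CH2:3][CH:1]=[O:7])[CH:8]=[CH2:4])cc1`, the forecaster thought of a sigmatropic shift in an allyl vinyl ether. The drawn structures show what has to happen. The vinyl carbons C1 and C3 are tied through O7 to the allyl carbons C4, C8 and C5. C3-C5 forms. O7-C4 breaks. C1-O7 rises to a double bond, and C4-C8 rises to a double bond. C3-C1 drops to a single bond, and C8-C5 drops to a single bond. C5 carries the benzyl group, and in the product it is the stereocentre. The path considered is the one on which the reacting atoms form a ring of six atoms in a boat shape.

The forecaster reasoned that the trade of an enol ether for a carbonyl group should release much energy. It thought that this would pull the transition state toward the reactant side, but it expected pericyclic rings of this size to be roughly balanced between the two ends, and its guess was a central transition state. For the barrier, the forecaster argued that the boat should cost more than a chair, since the two three-atom halves would eclipse each other and their pi systems would interact less well. The forecaster judged that the cis benzyl group on C5 would reduce the advantage of the chair somewhat, and it expected the boat still to be the costlier route. It thought the benzyl group would otherwise matter little electronically. For the geometry, the forecaster reasoned that the polar carbon-oxygen bond would give way ahead of carbon-carbon bond making. The forming bond was therefore expected to remain long while the breaking bond would already be clearly stretched.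

The geometry comes first. For reference, the optimised structures have C3-C5 measuring 1.53 Å at the product end of the path and O7-C4 measuring 1.42 Å at the reactant end of the path. At the saddle point the new carbon-carbon contact appears as C3-C5 measuring 2.47 Å at the transition state. On this distance, the forecast of 2.25 Å for C3-C5 is 0.22 Å shorter than the calculated value. The ether bond is found as O7-C4 measuring 2.00 Å. The forecast of 1.95 Å for O7-C4 is 0.05 Å shorter than the calculated value and counts as a hit.

How far have the two bonds come in electronic terms? Here bond orders are Wiberg bond orders in the IAO basis and charges are IAO charges, at B3LYP-D3(BJ)/def2-SVP. The saddle point shows a bond order of 0.27 for C3-C5 at the transition state and a bond order of 0.37 for O7-C4. Expressed as progress, C3-C5 stands at 27% of its change in bond order, and O7-C4 stands at 61% of its change in bond order. The four bonds of the ring that only change their order can be read beside these: the calculation finds a bond order of 1.43 for C1-O7 and a bond order of 1.43 for C4-C8, along with a bond order of 1.52 for C3-C1 and a bond order of 1.50 for C8-C5. Over the course of the reaction along the path the bonds change in one stage, and along the path C3-C5 lags behind O7-C4. The computed descriptor is a synchronicity of 0.62 at the transition state. The oxygen atom bears -0.33 e on O7 at the reactant end of the path and -0.43 e on O7 at the transition state. Averaged, the two forming and breaking bonds have made 44% of their change in bond order on average. As to where the saddle point lies between the two ends, the blind forecast that the transition state would be central holds: this is a central transition state.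

The energies remain. Throughout, energies are given in electronic energy at ωB97M-V/def2-TZVP//B3LYP-D3(BJ)/def2-SVP in the gas phase, unless something else is named, and a barrier is counted from the minimum at the reactant end of the path. The rearrangement comes with a reaction energy of -17.6 kcal/mol in electronic energy between the minima at the two ends of the path at ωB97M-V/def2-TZVP//B3LYP-D3(BJ)/def2-SVP in the gas phase. The boat saddle point corresponds to a barrier of 38.2 kcal/mol in electronic energy above the minimum at the reactant end of the path at ωB97M-V/def2-TZVP//B3LYP-D3(BJ)/def2-SVP in the gas phase. For the height of this path, the blind forecast of 32.0 kcal/mol for the barrier in electronic energy above the minimum at the reactant end of the path at ωB97M-V/def2-TZVP//B3LYP-D3(BJ)/def2-SVP in the gas phase lies 6.2 kcal/mol under the calculated value.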